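`C1COC([S@:4]([S:1][CH3:6])=[O:8])O1`

Bonds in play: H6-O8 has to form, while H6-C6 and S1-S4 have to break, as drawn in `C1COC([S@:4]([S:1][CH3:6])=[O:8])O1>>[CH2:6]=[S:1].C1COC([S:4][OH:8])O1`. The step drawn here, read from left to right, is a syn elimination of a thiosulfinate over five centres, giving a thiocarbonyl compound and a sulfenic acid. The reactant has two sulfurs joined as S1-S4. S1 carries a methyl group, which is C6 with H6 and two further hydrogens. S4 carries O8, drawn with a double bond, and one carbon of a five-membered ring of three carbons and two oxygens. Both ring oxygens are bonded to that carbon, which also has one hydrogen. S4 is drawn as a stereocentre. H6 passes from C6 to O8, and S1 leaves S4. C6-S1 rises to a double bond, giving thioformaldehyde. In the other product, the sulfenic acid, S4 has a single bond to O8, and O8 bears the former H6. All barriers rest on electronic energies from B3LYP-D3(BJ)/def2-SVP; a solvent model enters by single points alone, on the geometries optimised in the gas phase; as its zero a barrier has the reactant at its lowest located minimum. In a conductor-like polarizable continuum model of acetonitrile this step's barrier is 19.6 kcal/mol; in the SMD (solvation model based on density) continuum model of acetonitrile it is 19.2 kcal/mol, and the shift is -0.4 kcal/mol. With 89 steps of this class counted, the shifts centre on a median of -0.5 kcal/mol, with eight of ten inside -0.7 kcal/mol to -0.3 kcal/mol; this step, itself counted, lies within that span. For a further step that belongs to this class, to get the barrier in the SMD model of acetonitrile, take 0.5 kcal/mol off the one in the conductor-like model of acetonitrile; the margin that goes with the estimate is 0.2 kcal/mol (so far does the span reach from its median); the margin is on the shift alone, not on how true either model is. Taking this step as the case, 19.6 kcal/mol less 0.5 kcal/mol is 19.1 kcal/mol, beside 19.2 kcal/mol computed in the SMD model of acetonitrile, and that leaves 0.1 kcal/mol, inside the margin; had nothing been taken off, 0.4 kcal/mol would lie between the two. Oxidised sulfur needs a larger basis than def2-SVP. On the same geometries the more reliable ωB97M-V/def2-TZVP puts this step's gas-phase barrier 10.8 kcal/mol higher than B3LYP-D3(BJ)/def2-SVP does.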